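`C[C:10](=[O:1])[C:8](c1cccnc1)=[C:4]=[O:5].CO[C:7]#[CH:3]>>CO[c:7]1[o:1][c:10](C)[c:8](-c2cccnc2)[c:4](=[O:5])[cH:3]1`

`CC(=O)OC[C:8](=[C:4]=[O:5])[C:10](C)=[O:1].CO[C:7]#[CH:3]>>CO[c:7]1[o:1][c:10](C)[c:8](COC(C)=O)[c:4](=[O:5])[cH:3]1`

One class holds both reactions shown: taken from left to right as drawn, either one is a [4+2] cycloaddition of an alpha-oxoketene with an alkyne to a 4H-pyran-4-one.

The 3-pyridyl member and the acetoxymethyl member share the same alkyne on the left-hand side, with a methoxy group on C7 and a hydrogen on C3. Its partner in each case is a ketene whose C8 also carries an acetyl group, with O1 as the carbonyl oxygen on C10 and with C8, C4 and O5 forming the cumulated chain. The right-hand side of each reaction holds one molecule, built around a six-membered ring. That ring consists of O1, C7, C3, C4, C8 and C10, with O5 as the carbonyl oxygen on C4.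

Two bonds are new on the right-hand side: O1-C7 and C4-C3. No pair of atoms bonded on the left-hand side is parted on the right-hand side; the remaining changes are changes of bond multiplicity. As drawn, O1-C10 drops to a single bond, C8-C4 drops to a single bond and C7-C3 drops to a double bond, and C10-C8 rises to a double bond.

The one group that differs stands on C8. In the 3-pyridyl member it is the 3-pyridyl group; in the acetoxymethyl member it is the acetoxymethyl group, bonded to C8 through its methylene carbon. On the left-hand side C8 lies between C10 and C4, and in the ring on the right-hand side it has the same two neighbours. C10-C8 and C8-C4 both change at that atom, and the group is attached directly to it on both sides.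

The four reaction energies are electronic energies, computed at B3LYP-D3(BJ)/def2-SVP; the four numbers rest on the structures optimised in the gas phase; which member has the lower, that is the more negative, reaction energy is said only for differences above 1.0 kcal/mol; for both members the reaction energy is taken between the separate, relaxed molecules of the two sides, right-hand side less left-hand side. In the gas phase, -76.9 kcal/mol is computed as the reaction energy of the 3-pyridyl member, -74.7 kcal/mol as that of the acetoxymethyl member; the two differ by 2.2 kcal/mol, with the 3-pyridyl member the lower. The reaction energies in a conductor-like polarizable continuum model of acetonitrile are -77.4 kcal/mol (the 3-pyridyl member) and -74.0 kcal/mol (the acetoxymethyl member); the difference comes to 3.4 kcal/mol, and the lower value belongs to the 3-pyridyl member. The difference, the acetoxymethyl member's reaction energy less the 3-pyridyl member's, is what a formal exchange would cost or give: the acetoxymethyl member's reaction forwards together with the 3-pyridyl member's backwards. On going from the gas phase to the conductor-like model of acetonitrile the reaction energy of the 3-pyridyl member shifts by -0.5 kcal/mol, the one of the acetoxymethyl member by +0.7 kcal/mol; the difference reads +2.2 kcal/mol in the gas phase and +3.4 kcal/mol in the conductor-like model of acetonitrile and so changes by 1.2 kcal/mol. For 333 pairs from 229 reactions of the class, a pair's difference changes by a median of 0.4 kcal/mol, against 0.9 kcal/mol for a reaction energy alone, both as sizes; in eight pairs out of ten the change is 1.1 kcal/mol or less; a lower member is named in the gas phase in 217 pairs; in the conductor-like model of acetonitrile that member stays lower in 196, gives way in 1, and the call is too close in 20; this pair is part of that count. If a further pair from the class is to be judged, the difference in the gas phase is kept as the estimate in the conductor-like model of acetonitrile, with 1.1 kcal/mol either way covering eight cases out of ten; in 196 of the 217 ranked pairs the lower member stays the same; for a single reaction energy the median shift is 0.9 kcal/mol, two times the difference's 0.4 kcal/mol or more; whether the continuum model is right in itself, these counts do not say. The rule, applied to this pair, misses by 1.2 kcal/mol, outside the 1.1 kcal/mol allowed; the ranking is the same both times: the 3-pyridyl member lies lower in the gas phase and in the conductor-like model of acetonitrile.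

How often such an estimate holds was counted on some computed cases of the class; for further cases it may hold less often.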